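Let us begin with what the forecaster could see, and what not. It had the two drawn structures, `[CH:7]#[C:6][C:1](C)=C(N)N` on the left of the board and `C[C@@]1(C(N)=[NH2+])[C-]=C1` on the right, the bonds that change, and the question. It had no energy, no distance and no charge from any calculation.

We read the structures ourselves for a moment. C1 carries a methyl group, the carbon that bears the two amino groups, and the ethynyl group made of C6 and C7. C7 is the terminal carbon with the hydrogen. In the product C1-C7 forms, so a ring of three atoms closes over C1, C6 and C7. As drawn, the product has a formal negative charge on C6 and a formal positive charge on one nitrogen. The triple bond of the ethynyl group is drawn as a double bond inside the new ring, the double bond from C1 to the carbon that bears the amino groups becomes a single bond, and the bond from that carbon to the charged nitrogen becomes a double bond.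

Now the forecast. The forecaster reasoned that a nitrogen lone pair would push electrons toward C1 and that this pair would then make the new bond to C7. It expected a costly closure, since the angles of a three-membered ring should be compressed and the ethynyl carbons should have to bend. The forecaster argued that separating charge with nothing around to help should add to the cost. It mistakenly thought that the ring would do the carbanion harm where help was needed; in fact the small ring stabilizes such a vinylic carbanion by giving its lone pair more s character. On that mistaken premise, the forecaster held that the only relief would come from the diamino end carrying the positive charge. From a product pictured high above the reactant, the forecaster inferred that the transition state should look like the product. It expected the new bond to be short there already, though still longer than a finished single bond.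

Then we turn to the calculation, geometry to start with. The calculation places C1-C7 at 2.01 Å at the transition state, and the finished ring has C1-C7 at 1.51 Å at the product end of the path. The saddle point carries a single imaginary frequency of 510i cm-1, and the path runs in one stage.

How much of the bond is there at that point? A word on definitions: charges are IAO charges and bond orders are Wiberg bond orders in the IAO basis, at B3LYP-D3(BJ)/def2-SVP. The calculation gives a C1-C7 bond order of 0.33 at the transition state, beside a C6-C7 bond order of 2.42 and a C1-C6 bond order of 0.84. On the new bond itself, C1-C7 has made 35% of its change in bond order. For the charges the calculation gives -0.29 e on C7 at the reactant end of the path and -0.16 e on C1. At the saddle point it gives -0.13 e on C7 at the transition state and -0.05 e on C1.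

Now we need the energies, and again a convention: energies are given in electronic energy at M06-2X/def2-TZVP//B3LYP-D3(BJ)/def2-SVP in the gas phase, unless something else is named, and a barrier is counted from the minimum at the reactant end of the path. The calculation gives a barrier of 57.6 kcal/mol in electronic energy above the minimum at the reactant end of the path at M06-2X/def2-TZVP//B3LYP-D3(BJ)/def2-SVP in the gas phase. For the whole step it gives a reaction energy of 39.6 kcal/mol in electronic energy between the minima at the two ends of the path at M06-2X/def2-TZVP//B3LYP-D3(BJ)/def2-SVP in the gas phase.

We go through the verdicts one by one. On the distance, the blind forecast of 1.92 Å for C1-C7 at the transition state came out 0.09 Å too short, which counts as a hit. On the height of the climb, the blind forecast of 55.0 kcal/mol for the barrier in electronic energy above the minimum at the reactant end of the path at M06-2X/def2-TZVP//B3LYP-D3(BJ)/def2-SVP in the gas phase came out 2.6 kcal/mol too low. On the place of the saddle point along the path, the blind forecast that the transition state would be late does not hold: this is an early transition state.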